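A: The step as drawn is `[C@H:8]1([c:6]2c(CC1)c(c(O)cc2)O)CNC.C1(=O)c2c(C([N:5]1[O:3])=O)cccc2>>c1c(O)c(O)c2[c:6](c1)[C:8](CNC)CC2.c1cc2C(=O)[N:5](C(c2cc1)=O)[OH:3]`. C8-H8 has to break and H8-O3 has to form, and that moves H8 from carbon to oxygen.

B: The drawing shows a hydrogen atom transfer to the phthalimide N-oxyl radical. What stands around the reacting atoms?

A: The substrate has a five-membered ring fused to a benzene ring, and the benzene ring bears two hydroxyl groups. C6 is a fusion carbon shared by both rings. C8 is bonded to C6 and also carries H8, a ring methylene and the side chain with the methylamino group. In the phthalimide oxyl, O3 is bonded to N5 alone, and N5 stands between the two carbonyl carbons.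

B: Do the neighbouring bonds stay as they are, C8-C6 on one side and N5-O3 on the other?

A: On the substrate side the calculation yields C8-C6 at 1.52 Å at the start of the path, C8-C6 measuring 1.47 Å at the saddle and C8-C6 measuring 1.41 Å at the path's product end. On the oxyl side there is N5-O3 measuring 1.25 Å at the start of the path, N5-O3 measuring 1.32 Å at the saddle point and N5-O3 measuring 1.36 Å at the product end of the path.

B: And H8 itself, how is it placed between C8 and O3 in the transition state?

A: The computed structure shows an H8-O3 distance of 1.29 Å and C8-H8 at 1.28 Å in the transition state. For comparison, beside those stand C8-H8 measuring 1.10 Å at the start of the path and H8-O3 measuring 0.98 Å at the product end.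

B: How high is the step?

A: For the energies, the zero is the two partners' complex, with gas-phase electronic energy. OrbMol v2 (a neural network potential) yielded the energies and structures. The potential was trained to match ωB97M-V/def2-TZVPD. A small network trained on similar steps at the potential's target DFT level corrected each electronic energy. The step has an activation barrier of 19.0 kcal/mol. Just one starting arrangement and conformer of the partners was followed.

B: And the products?

A: The calculation places them at an energy of reaction of 3.3 kcal/mol from start to end of the path, with the products still together as one complex. Zero-point energy is missing from the electronic energies, while a hydrogen moves in this step.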